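What exactly is the barrier of this step, when one saddle point can be quoted as several different numbers?

Start with what is drawn in `C[C@@H:8](c1c(F)c(F)c(F)c(F)c1F)[OH:3].FC[CH:1]=[O:5]>>C[C:8](c1c(F)c(F)c(F)c(F)c1F)=[O:3].FC[CH2:1][OH:5]`. C8 carries a methyl group, a pentafluorophenyl ring, H8 and the hydroxyl oxygen O3 with its H3. C1 is an aldehyde carbon, double-bonded to O5, and it carries a fluoromethyl group.

As drawn, from left to right, this step is an uncatalysed transfer of two hydrogens from an alcohol to a carbonyl group.

Reading the drawing, H8-C8 and O3-H3 break, while H8-C1 and H3-O5 form. C8-O3 rises to a double bond, and C1-O5 drops to a single bond.

From these structures one would expect H8 and H3 to move in one motion. The forecaster reasoned that the fluoromethyl group should make the aldehyde eager to accept a hydride, which would ease the barrier. The forecaster reasoned that the pentafluorophenyl ring should make C8 a reluctant hydride donor, and that this should pull the other way. The forecaster judged that the step should be slow with no metal or acid to polarize the carbonyl. For the reaction energy, the forecaster reasoned that a ketone carbonyl should be better stabilized than an aldehyde carbonyl, and that the fluorine next to the aldehyde should add to the driving force. The step was expected to run downhill.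

Now keep one thing in mind: the saddle point stays the same, and the number quoted depends on what is counted and from where. The level is ωB97M-V/def2-TZVP//B3LYP-D3(BJ)/def2-SVP in the gas phase, the energies are given in electronic energy and a barrier is counted from the separated molecules, unless something else is named.

On that convention the calculation finds a 28.0 kcal/mol barrier above the separated molecules, in electronic energy at ωB97M-V/def2-TZVP//B3LYP-D3(BJ)/def2-SVP in the gas phase. The blind forecast of 33.0 kcal/mol for the barrier in electronic energy above the separated molecules at ωB97M-V/def2-TZVP//B3LYP-D3(BJ)/def2-SVP in the gas phase came out 5.0 kcal/mol too high.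

Let us walk through the kinds of energy, holding the zero at the separated molecules. The first stop is a 25.4 kcal/mol barrier above the separated molecules, in electronic energy with zero-point energy at ωB97M-V/def2-TZVP//B3LYP-D3(BJ)/def2-SVP in the gas phase. Enthalpy comes next, with a 24.6 kcal/mol barrier above the separated molecules, in enthalpy at ωB97M-V/def2-TZVP//B3LYP-D3(BJ)/def2-SVP in the gas phase. Free energy brings a 38.5 kcal/mol barrier above the separated molecules, in free energy (harmonic, 1 atm) at ωB97M-V/def2-TZVP//B3LYP-D3(BJ)/def2-SVP in the gas phase. The treatment of the low modes brings a 39.2 kcal/mol barrier above the separated molecules, in free energy (low modes after Grimme, 1 atm) at ωB97M-V/def2-TZVP//B3LYP-D3(BJ)/def2-SVP in the gas phase.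

One more choice remains inside the free energy. The standard state for dissolved species is the reference concentration at which every species is counted, a fixed molarity. On that reference the harmonic treatment gives a 36.6 kcal/mol barrier above the separated molecules, in free energy (harmonic, 1 M) at ωB97M-V/def2-TZVP//B3LYP-D3(BJ)/def2-SVP in the gas phase. The low-mode treatment gives a 37.3 kcal/mol barrier above the separated molecules, in free energy (low modes after Grimme, 1 M) at ωB97M-V/def2-TZVP//B3LYP-D3(BJ)/def2-SVP in the gas phase.

Now move the zero itself. The two partners can be counted as a complex, and this start gives a 35.9 kcal/mol barrier above the complex of the two partners, in electronic energy at ωB97M-V/def2-TZVP//B3LYP-D3(BJ)/def2-SVP in the gas phase. From the same complex, the low-mode free energy stands at a 32.7 kcal/mol barrier above the complex of the two partners, in free energy (low modes after Grimme, 1 atm) at ωB97M-V/def2-TZVP//B3LYP-D3(BJ)/def2-SVP in the gas phase. Counted from the complex of the two partners the barrier in electronic energy at B3LYP-D3(BJ)/def2-SVP in the gas phase is 13.1 kcal/mol higher than counted from the separated molecules. Keep basis-set superposition in mind: with a double-zeta basis, partners that sit close use each other's basis functions, so the complex and the saddle point both come out a few kcal/mol too low relative to the separated molecules.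

Last, consider where the step leads. The path ends with a -2.5 kcal/mol reaction energy between the minima at the two ends of the path, in electronic energy at ωB97M-V/def2-TZVP//B3LYP-D3(BJ)/def2-SVP in the gas phase. The same path also shows a -2.4 kcal/mol reaction energy between the minima at the two ends of the path, in electronic energy at B3LYP-D3(BJ)/def2-SVP in the gas phase. The calculation reports a -3.8 kcal/mol reaction energy between the separate, relaxed molecules of the two sides, in electronic energy at ωB97M-V/def2-TZVP//B3LYP-D3(BJ)/def2-SVP in the gas phase. The blind forecast of -8.0 kcal/mol for the reaction energy in electronic energy between the separate, relaxed molecules of the two sides at ωB97M-V/def2-TZVP//B3LYP-D3(BJ)/def2-SVP in the gas phase came out 4.2 kcal/mol too low.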